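The reactant `C[C:3](C[O:4][CH:9](C)[OH:1])=[CH2:7]` carries a hydroxyl group, O1 with H1, on the carbon C9, which also bears a methyl group and the ether oxygen O4. From O4 a methylene group leads to C3, the inner carbon of a double bond. C3 bears a methyl group as well, and its partner C7 is a terminal methylene end. The products are `C[CH:9]=[O:1]` and `C[C:3]1([CH3:7])C[O:4]1`, the second containing a three-membered ring of O4, C3 and the methylene carbon between them. Reading reactant against products gives the bonds that must change. C7-H1 forms and C3-O4 forms. H1-O1 breaks and O4-C9 breaks. C9-O1 rises to a double bond, and C3-C7 drops to a single bond. At the transition state the reacting atoms form a ring of six atoms.

From the structures alone, the forecaster reasoned that C7 would take up the hydroxyl hydrogen and that positive character would then build at C3, supported by its methyl group. It reasoned that O4 would be loosened from C9 as C9 takes on carbonyl character with O1. The transfer of H1 away from O1 was therefore expected to change sooner than the closure of O4 onto C3. The forecaster pictured a single saddle point but expected two distinguishable stages: hydrogen movement with release of the carbonyl fragment, then collapse of O4 onto C3. The forecaster judged the product side to be costly because of its small ring, and it expected a late transition state for that reason. A three-membered ring closing during a hydrogen transfer across six atoms, with no catalyst, should in the forecaster's view demand a very large activation energy.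

Two conventions are needed for following the path. On energies, unless something else is named, an energy here is an electronic energy at B3LYP-D3(BJ)/def2-SVP in the gas phase, and a barrier is counted from the minimum at the reactant end of the path. On bonding, by bond order is meant the Wiberg bond order in the IAO basis, by charge the IAO charge.

The place to look near the reactant end is the hydroxyl hydrogen and its distance to the methylene end, alongside the two bonds of the ether oxygen: at 25% of the stretch of the path in which the bonds change the electronic energy at B3LYP-D3(BJ)/def2-SVP in the gas phase is 34.9 kcal/mol above the minimum at the reactant end of the path, with C7-H1 at 1.69 Å (bond order 0.12), C3-O4 at 2.11 Å (0.11), H1-O1 at 1.00 Å (0.71), O4-C9 at 1.73 Å (0.70).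

What to look at next is the top of the profile. The climb comes out as a 54.0 kcal/mol barrier in electronic energy above the minimum at the reactant end of the path at B3LYP-D3(BJ)/def2-SVP in the gas phase. A single-point energy on the same geometry yields a 60.9 kcal/mol barrier in electronic energy above the minimum at the reactant end of the path at ωB97M-V/def2-TZVP//B3LYP-D3(BJ)/def2-SVP in the gas phase. Regarding the height, the blind forecast of 58.0 kcal/mol for the barrier in electronic energy above the minimum at the reactant end of the path at B3LYP-D3(BJ)/def2-SVP in the gas phase came out 4.0 kcal/mol too high. As to where the saddle point lies among the bond changes, the blind forecast that the transition state would be late does not hold: judged by how far the bond changes have come, the transition state is central.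

Beyond the top, the same four contacts are worth reading again, with attention to where H1 now sits and how O4 stands between C9 and C3: at 51% of the stretch of the path in which the bonds change the electronic energy at B3LYP-D3(BJ)/def2-SVP in the gas phase is 51.6 kcal/mol above the minimum at the reactant end of the path, with C7-H1 at 1.15 Å (bond order 0.73), C3-O4 at 1.97 Å (0.49), H1-O1 at 1.58 Å (0.15), O4-C9 at 1.90 Å (0.35).

There remains the timing of the bond changes. For one pair the calculation is definite: along the path C7-H1 and O4-C9 change together. The sequence of hydrogen loss and ring closure: the blind forecast that H1-O1 would change before C3-O4 along the path has the numbers leaning its way: they put H1-O1 ahead, though not by enough on every measure for a firm call. The forecast that the path would run in two stages does not hold: the path runs in one stage.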